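In `CC(=O)c1ccc([C:7]2=[C:9](C)[CH2:5][C:2](=[O:8])[CH2:4]2)cc1>>CC(=O)c1ccc([C:7]([C:9](C)=[CH2:5])=[CH2:4])cc1.[C-:2]#[O+:8]`, C5-C2 and C4-C2 are the two bonds to break, and the drawing has no new bond between atoms that started apart. Note to self, the starting molecule: a ketone with a five-membered ring, and going round it the atoms run C2, C5, C9, C7, C4 and back to C2. C2 is the carbonyl carbon and carries O8. Its ring neighbours C5 and C4 are both methylene carbons. The ring double bond lies between C9 and C7, with C5 attached at C9 and C4 attached at C7. C9 carries a methyl group. C7 carries a phenyl ring, and that ring has an acetyl group para to C7. Once its two ring bonds are gone, C2 leaves with O8 as carbon monoxide, drawn with a triple bond between them, a formal minus on C2 and a formal plus on O8. The ring is gone too, and what remains is an open-chain diene. C5-C9 rises to a double bond, C7-C4 rises to a double bond, and C9-C7 drops to a single bond. C5 and C4 are now methylene ends. Of this reaction's class 32 reactions are computed by us and summarised on a card (the numbers of one class's reactions, counted together); each is, as drawn, a cheletropic loss of carbon monoxide from a cyclic ketone to a diene; all of them start from a 3-cyclopentenone with a chloro, methoxycarbonyl, methyl, phenyl or trifluoromethyl group on one double-bond carbon and an aryl or hetaryl group on the other. Among the card's reactions the group on the other double-bond carbon changes. Electronic energies throughout, at ωB97M-V/def2-TZVP//B3LYP-D3(BJ)/def2-SVP in the gas phase; barriers are measured from the minimum at the reactant end of the path. Eight of ten barriers of the card lie between 55.0 kcal/mol and 58.1 kcal/mol; the median is 57.3 kcal/mol. The card's test on itself: each member is left out in turn and given the median of the others; the mean absolute error is 0.9 kcal/mol, and 81% of the estimates lie within two kcal/mol. Estimated from the other members alone, this reaction's barrier is 57.3 kcal/mol. The barrier that the calculation finds for this reaction is 57.6 kcal/mol. Against the card's middle eight tenths this barrier lies inside the span. The estimate stands 0.3 kcal/mol too low, which is smaller than the 0.9 kcal/mol that the card errs by on the mean. The card tells the two breaking bonds by their length: in each of its reactions the shorter one and the longer one; at the saddle point, the shorter breaking bond (C4-C2 here) spans 2.07 Å to 2.12 Å over the card's middle eight tenths, is estimated at 2.09 Å and calculated at 2.07 Å; the longer breaking bond (C5-C2 here) spans 2.13 Å to 2.19 Å over the card's middle eight tenths, is estimated at 2.16 Å and calculated at 2.17 Å.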